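Of the two new bonds in this step, which one leads at the saddle point, and how high does that saddle point lie?

The reaction as drawn is `Fc1ccc([C:1]#[N+:5][CH2-:9])cc1.C[C@@H](F)[CH:4]=[O:7]>>C[C@@H](F)[C@H:4]1[C:1](c2ccc(F)cc2)=[N:5][CH2:9][O:7]1`. The step drawn here, read from left to right, is a 1,3-dipolar cycloaddition of a nitrile ylide to a carbonyl group. Of the two molecules, partner A is `[CH2-:9][N+:5]#[C:1]c1ccc(F)cc1`, which bears C1, N5 and C9, and partner B is `C[C@@H](F)[CH:4]=[O:7]`, which bears C4 and O7.

The drawing comes first. C1 carries the fluorophenyl ring and is joined to N5, which is joined to the methylene end C9. C4 is the carbonyl carbon, with O7 on it, and next to it stands a carbon bearing fluorine and a methyl group. Two bonds form: C1-C4 and C9-O7. C4-O7 drops to a single bond, and C1-N5 drops from a triple to a double bond. The product holds a five-membered ring with one nitrogen and one oxygen in it. For what comes next, the charges are IAO charges and the bond orders are of Wiberg's kind, in the IAO basis, at B3LYP-D3(BJ)/def2-SVP.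

Do the two new bonds form at an even pace? The calculation locates a saddle point with a single imaginary frequency of 217i cm-1. Its structure has 2.12 Å for C1-C4 and 2.41 Å for C9-O7 at the transition state. Toward the product, the path reaches C1-C4 measuring 1.53 Å at the product end of the path and C9-O7 measuring 1.43 Å. Which bond has come further? C1-C4 is further along than C9-O7 at the transition state, because the bond order of C1-C4 at the transition state, 0.39, is larger than that of C9-O7, 0.17. C1-C4 has covered 32% of the way to its product bond order at the transition state, and C9-O7 has covered 15% of the way to its product bond order. Among the bonds present from the start, the optimised structure has a bond order of 1.59 for C4-O7 and a bond order of 1.61 for C9-N5. How far along the path does this point lie? The two forming bonds have made 24% of their change in bond order on average. On that path, the transition state is early.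

Which partner gives electrons to the other? Partner A has given up 0.29 e of charge at the transition state, and partner B has taken up 0.29 e of charge at the transition state. For the energies, the level is ωB97M-V/def2-TZVP//B3LYP-D3(BJ)/def2-SVP in the gas phase, the energies are given in electronic energy and a barrier is counted from the separated molecules, unless something else is named. In the frontier orbitals, the gap from the HOMO of partner B to the LUMO of partner A at B3LYP-D3(BJ)/def2-SVP, 5.8 eV, is larger than the gap from the HOMO of partner A to the LUMO of partner B at B3LYP-D3(BJ)/def2-SVP, 4.2 eV.

What does it cost to bend each partner into shape? The electronic distortion energy of partner A at B3LYP-D3(BJ)/def2-SVP in the gas phase, 9.3 kcal/mol, and that of partner B, 8.4 kcal/mol, are about the same. Once bent, the two meet with an electronic interaction energy of -26.0 kcal/mol between the two distorted partners at the transition state at B3LYP-D3(BJ)/def2-SVP in the gas phase.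

How high is the saddle point? The computed height comes out as a -4.6 kcal/mol barrier at ωB97M-V/def2-TZVP//B3LYP-D3(BJ)/def2-SVP in the gas phase, in electronic energy, above the separated molecules. Beside it stands a 2.3 kcal/mol barrier at ωB97M-V/def2-TZVP//B3LYP-D3(BJ)/def2-SVP in the gas phase, in electronic energy, above the complex of the two partners. The separated molecules first bind to a complex that lies 6.9 kcal/mol below them; the saddle point lies above that complex and below the separated molecules: hence the minus sign. And where does the step end? The two sides are separated by a -65.0 kcal/mol reaction energy at ωB97M-V/def2-TZVP//B3LYP-D3(BJ)/def2-SVP in the gas phase, in electronic energy, between the separate, relaxed molecules of the two sides.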